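`C[C:1](C)=[S+:7][O-:9].Brc1ccc([C:2]#[CH:3])cc1>>C[C:1]1(C)[S:7][O:9][C:2](c2ccc(Br)cc2)=[CH:3]1`

`C[C:1](C)=[S+:7][O-:9].C[C:2]#[CH:3]>>C[C:1]1(C)[S:7][O:9][C:2](C)=[CH:3]1`

Each of the two reactions drawn here, read from left to right, is a 1,3-dipolar cycloaddition of a sulfine (a thiocarbonyl oxide) to an alkyne.

The two reactions differ at one position, C2: the 4-bromophenyl member carries a 4-bromophenyl group there, and the methyl member carries a methyl group. The sulfine is the same in both. Its carbon C1 bears two methyl groups and is double-bonded to S7, which has a positive formal charge and is singly bonded to O9, which has a negative one. The alkyne partner is terminal: C3 bears a hydrogen, and C2, at the other end of the triple bond, bears the varied group. In both members two bonds form, C1-C3 and O9-C2. C1-S7 drops to a single bond, C3-C2 drops to a double bond, and the drawing shows no bond broken. The varied group thus sits directly on a reacting atom, C2, which gains the new bond to O9; in the 4-bromophenyl member the bromine stands on the benzene ring position para to the point of attachment to C2. Each product is a neutral five-membered ring running C1, S7, O9, C2, C3.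

Which barrier is the lower is said only for gaps over 1.0 kcal/mol; the energies at both levels rest on the geometries optimised at B3LYP-D3(BJ)/def2-SVP; the barriers are given in electronic energy, in the gas phase; for either member a barrier is the height above the separated molecules.

For the 4-bromophenyl member the barrier at B3LYP-D3(BJ)/def2-SVP is 13.1 kcal/mol, for the methyl member it is 14.2 kcal/mol, a gap of 1.1 kcal/mol with the 4-bromophenyl member as the lower.

At ωB97M-V/def2-TZVP one finds a barrier of 23.8 kcal/mol for the 4-bromophenyl member and of 23.6 kcal/mol for the methyl member; the gap, 0.2 kcal/mol, is too close to call.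

Between B3LYP-D3(BJ)/def2-SVP and ωB97M-V/def2-TZVP the two barriers move by +10.7 kcal/mol (the 4-bromophenyl member) and +9.4 kcal/mol (the methyl member); the gap between the two, counted as the methyl member's barrier less the 4-bromophenyl member's, changes from +1.1 kcal/mol to -0.2 kcal/mol, by 1.3 kcal/mol.

Taking the counted pairs of the class together, 562 pairs of 457 reactions, a barrier's move has a median size of 10.3 kcal/mol, a gap's move one of 0.5 kcal/mol, and eight of ten gaps move by no more than 1.1 kcal/mol; the order that is called at B3LYP-D3(BJ)/def2-SVP, in 276 pairs, stands at ωB97M-V/def2-TZVP in 214, is turned round in none and is too close to call in 62; this pair is one of those counted.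

Where a further pair of the class comes in, the gap at B3LYP-D3(BJ)/def2-SVP stands for the gap at ωB97M-V/def2-TZVP, give or take 1.1 kcal/mol in eight cases of ten; a single barrier is another matter: its median move, 10.3 kcal/mol, is at least twice the gap's, 0.5 kcal/mol; how true either level is lies outside these numbers.

This pair's own move of the gap, 1.3 kcal/mol, lies beyond the 1.1 kcal/mol that covers eight cases of ten; the pair's order, called at B3LYP-D3(BJ)/def2-SVP, comes too close to call at ωB97M-V/def2-TZVP.

How often such an estimate holds was counted on some computed cases of the class; for further cases it may hold less often.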